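Notes to self. Reading the drawing: `c12[cH:7][c:6](c(OC)cc2nc(nc1N)N1CCN(C([C@H]2NCc3c(cccc3)C2)=O)CC1)OC.[CH3:1]>>N1(c2nc3C=C([C:6](OC)[C@@H:7]([CH3:1])c3c(n2)N)OC)CCN(CC1)C([C@@H]1Cc2ccccc2CN1)=O`. C6 carries a methoxy group, and its other ring neighbour carries a second one. C7 carries one hydrogen and stands next to a ring-fusion carbon. The fused ring on that side holds two nitrogens and an amino group. C1 is the carbon of the methyl radical. One bond forms, C7-C1, and none breaks as drawn. C7-C6 becomes a single bond, and in the product C6 carries the radical centre while C7 holds the methyl group and its hydrogen.

In kind, the step is an attack of a small carbon radical on a ring carbon of a six-membered aromatic ring.

Now the forecast from the structures alone. The forecaster reasoned from methyl addition to a plain benzene ring as its reference. It argued that spin spreading into the fused ring and its nitrogens should lower the barrier. The forecaster thought the methoxy group on C6 would give mild stabilisation. The forecaster judged that the slightly nucleophilic methyl radical would gain little polar help from the ring. Attack perpendicular to the ring should carry only a small penalty from the neighbouring amino and methoxy groups. The forecaster expected an early transition state for an exothermic radical addition, with the forming C7-C1 bond long.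

Now the saddle point. The optimised structure there has a C7-C1 separation of 2.22 Å at the transition state. The guess of 2.30 Å for C7-C1 turned out 0.08 Å too long. The ring bond appears as C7-C6 at 1.36 Å at the start of the path, C7-C6 at 1.39 Å at the transition state and C7-C6 at 1.50 Å at the path's product end. The new bond stands beside it with C7-C1 of length 1.55 Å at the product end.

Next, the energies. Numbers mean gas-phase electronic energy, measured from the isolated molecules. OrbMol v2 (a neural network potential) provided the energies and coordinates. For the climb to the saddle point, the computation finds a barrier that comes to 6.8 kcal/mol. The blind forecast of 7.0 kcal/mol for the barrier turned out 0.2 kcal/mol too high. The step as a whole comes out with a -22.0 kcal/mol reaction energy between the separated, relaxed molecules of the two sides. The path started from a single starting conformer. The potential aims to copy ωB97M-V with def2-TZVPD. To match DFT on like steps, the energy of the separated reactants was raised by four tenths of a kcal/mol.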